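Before any energy is asked for, what sits on the reacting atoms? Take the methylthio member as drawn: `CS[c:5]1o[cH:9][cH:8][cH:2]1.c1coc(C[CH:6]=[O:7])c1>>CS[C@:5]12O[C@H:9]([CH:8]=[CH:2]1)[O:7][C@@H:6]2Cc1ccco1`. C5 of the furan carries the sulfur group and the ring oxygen. C9, the other carbon bonded to that oxygen, carries a hydrogen. C6 is the aldehyde carbon: it bears a hydrogen, its oxygen O7 and a methylene link to a second furan ring. Two bonds form, C5-C6 and C9-O7, and the reacting atoms form a ring of six atoms at the transition state. C6-O7 drops to a single bond and C2-C8 rises to a double bond. The furan oxygen ends as a bridge between C5 and C9 in the product `CS[C@]12C=C[C@H](O[C@@H]1Cc1ccco1)O2`.

What changes from member to member? The aldehyde `[O:7]=[CH:6]Cc1ccco1` is the same in all six, and C2, C8 and C9 bear hydrogens in every furan as drawn. The one difference is the group on C5, the atom that takes up the new bond to C6. That group sits directly on a reacting atom, and the atom joining it to the ring gives a way of sorting the members. Oxygen joins it in the methoxy member `CO[c:5]1[cH:2][cH:8][cH:9]o1`, sulfur in the methylthio member, and nitrogen in the acetamido member `CC(=O)N[c:5]1[cH:2][cH:8][cH:9]o1`, where that nitrogen also bears an acetyl group and a hydrogen. The chloro member `Cl[c:5]1[cH:2][cH:8][cH:9]o1` and the bromo member `Br[c:5]1[cH:2][cH:8][cH:9]o1` have a halogen on C5. The ethyl member `CCc1ccco1` has a carbon there.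

What should such a group do to the barrier? The forecaster reasoned that lone-pair donation into the furan should lower the barrier, and that inductive withdrawal at C5 should raise it. The forecaster expected that the acetamido member would have the lowest barrier, since its nitrogen should donate and its amide hydrogen could make a polar contact with the incoming carbonyl oxygen. The methoxy member should come next as a strong lone-pair donor that would lack that contact. The methylthio member should take the following place, with a more diffuse sulfur that would donate less efficiently. The ethyl member should come after these as a weak donor. The forecaster judged that the halogens would have the highest barriers, and that the chloro member would stay below the bromo member. Bromine was thought to be the larger atom and the weaker in conjugation.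

How high do the barriers stand? The level is ωB97M-V/def2-TZVP//B3LYP-D3(BJ)/def2-SVP in the gas phase, the energies are given in electronic energy and a barrier is counted from the separated molecules, unless something else is named. The blind forecast that the barriers would rise in the order the acetamido member, the methoxy member, the methylthio member, the ethyl member, the chloro member and the bromo member does not hold: in rising order of the barrier in electronic energy above the separated molecules at ωB97M-V/def2-TZVP//B3LYP-D3(BJ)/def2-SVP in the gas phase: the acetamido member, 18.3 kcal/mol; the ethyl member, 20.8 kcal/mol, and the bromo member, 21.2 kcal/mol, and the chloro member, 21.4 kcal/mol, and the methylthio member, 21.6 kcal/mol, about the same; the methoxy member, 22.7 kcal/mol.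

How wide is the window that any account of these members has to cover? The series spans a range of 4.4 kcal/mol between the lowest and the highest value of the barrier in electronic energy above the separated molecules at ωB97M-V/def2-TZVP//B3LYP-D3(BJ)/def2-SVP in the gas phase in the series. A sceptic wants the same span from a second set of energies, and the calculation supplies a range of 3.4 kcal/mol between the lowest and the highest value of the barrier in electronic energy above the separated molecules at B3LYP-D3(BJ)/def2-SVP in the gas phase in the series.

Which other quantity changes along with the barrier? Each candidate has to be checked on its own, and the reaction energy comes up for checking. In rising order of the reaction energy in electronic energy between the separate, relaxed molecules of the two sides at ωB97M-V/def2-TZVP//B3LYP-D3(BJ)/def2-SVP in the gas phase: the methoxy member, -3.5 kcal/mol, and the acetamido member, -3.4 kcal/mol, and the bromo member, -2.9 kcal/mol, and the chloro member, -2.9 kcal/mol, about the same; the ethyl member, -1.8 kcal/mol, and the methylthio member, -1.1 kcal/mol, about the same. Across the series the barrier in electronic energy above the separated molecules at ωB97M-V/def2-TZVP//B3LYP-D3(BJ)/def2-SVP in the gas phase shows no usable straight-line relation with the reaction energy in electronic energy between the separate, relaxed molecules of the two sides at ωB97M-V/def2-TZVP//B3LYP-D3(BJ)/def2-SVP in the gas phase.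

What of the transition states themselves? Any talk of bond change needs a definition: by bond order is meant the Wiberg bond order in the IAO basis, at B3LYP-D3(BJ)/def2-SVP. The transition state is central in all six members. Is the acetamido member, with its nitrogen on C5, a different case at that point? C5-C6 has made 64% of its change in bond order at the transition state of the acetamido member, and C9-O7 has made 39% of its change in bond order. The ethyl member offers a carbon on C5 for comparison. C5-C6 has made 62% of its change in bond order at the transition state of the ethyl member, and C9-O7 has made 42% of its change in bond order. The methoxy member, with oxygen in that place, has to be checked as well. C5-C6 has made 59% of its change in bond order at the transition state of the methoxy member, and C9-O7 has made 41% of its change in bond order.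

A single figure can answer how evenly the two bonds change. The computed values include a synchronicity of 0.76 at the transition state of the acetamido member, a synchronicity of 0.81 at the transition state of the ethyl member and a synchronicity of 0.83 at the transition state of the methoxy member. The methylthio member comes with a synchronicity of 0.84 at the transition state of the methylthio member.

One distance remains to be looked at, the gap that O7 has to close to C9. The optimised structures have C9-O7 at 2.03 Å at the transition state of the acetamido member, C9-O7 at 1.99 Å at the transition state of the methoxy member and C9-O7 at 1.95 Å at the transition state of the methylthio member.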